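Student: What has to be made and broken to get from the left side to the right side of `COC(=O)[N-:5]/[N+:3](C)=[N:6]/C.COC(=O)[CH:7]=[CH2:4]>>COC(=O)[N:5]1[N:3](C)[N:6](C)[CH2:4][C@@H:7]1C(=O)OC`?

Tutor: Two bonds form, N6-C4 and N5-C7, and of the bonds already there, N6-N3 drops to a single bond and C4-C7 drops to a single bond. As drawn, from left to right, this step is a 1,3-dipolar cycloaddition of an azimine to an alkene. Let us take the left side one molecule at a time. The azimine is a chain of three nitrogen atoms. N3, the middle one, carries a methyl group and the formal positive charge, and a double bond joins it to N6. N5, at one end of the chain, carries a methoxycarbonyl group and the formal negative charge. N6, at the other end, carries a methyl group. The second molecule is methyl acrylate: C4 is its methylene end, and C7 carries one hydrogen and a methoxycarbonyl group. Now the right side, which is a single neutral molecule with the formal charges on N3 and N5 gone. N6-C4 ties the methyl-bearing end of the azimine to the methylene end of the alkene. N5-C7 ties the other end of the azimine to the carbon with the ester group, and that places the two methoxycarbonyl groups on neighbouring ring atoms. The ring has five members, three nitrogen atoms in a row and two carbon atoms. C7 is a stereocentre in the product, drawn with one configuration.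

In this class two molecules become one; a single level serves throughout, B3LYP-D3(BJ)/def2-SVP in the gas phase, for geometries and harmonic frequencies too; both reaction energies are differences between the separate, relaxed molecules of the two sides, product side less reactant side; each species counts as an ideal gas at 1 atm, 298.15 K. This step's reaction energy: -46.7 kcal/mol in electronic energy, -29.4 kcal/mol in free energy; the correction is +17.3 kcal/mol. By itself the entropy term is +13.8 kcal/mol: of two molecules' translation and rotation only one molecule's is left in the product; beside the entropy term stands +3.5 kcal/mol of zero-point energy and thermal enthalpy. Taking every class together, over 22,021 computed steps in which two molecules become one, none larger than 28 non-hydrogen atoms, the median of the corrections is +18.1 kcal/mol and four in five fall between +16.1 kcal/mol and +19.7 kcal/mol; a step of an unknown class can go by this: add 18.1 kcal/mol to its electronic reaction energy, give or take 2.0 kcal/mol. That margin comes from the classes counted, most of them cycloadditions, and does not hold for every class: many steps that join two molecules add only about 15 kcal/mol. The 232 steps counted for this class have their median correction at +19.0 kcal/mol, and four in five of the corrections lie between +17.4 kcal/mol and +19.8 kcal/mol; this step's own correction lies under that range. On a further step of the class the estimate of the reaction energy in free energy is its electronic reaction energy plus 19.0 kcal/mol, give or take 1.6 kcal/mol (how far that range reaches from its median); what the margin covers is the correction's spread, not the error of a reaction energy. Here the rule by the count of molecules yields -28.6 kcal/mol and the calculation -29.4 kcal/mol: a gap of 0.8 kcal/mol, inside that rule's margin of 2.0 kcal/mol. The class's rule on this step: -46.7 kcal/mol plus 19.0 kcal/mol gives -27.7 kcal/mol, 1.7 kcal/mol from the computed -29.4 kcal/mol, outside the class's margin of 1.6 kcal/mol; of the two the rule by the count of molecules lands nearer.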